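Question: in the rearrangement `N[c:9]1[cH:8][cH:2][cH:3][n:1]1[CH3:5]>>N[C:9]1=[N:1][C@@H:3]([CH3:5])[CH:2]=[CH:8]1`, which bonds change, what does the transition state look like, and how high is the barrier?

The reactant `[CH3:5][n:1]1[cH:3][cH:2][cH:8][c:9]1N` is a five-membered ring of N1, C3, C2, C8 and C9. The ring nitrogen N1 bears the methyl carbon C5, and C9, the other ring neighbour of N1, bears an amino group. C3 is bonded to N1 and carries one hydrogen. In the product `[CH3:5][C@H:3]1[CH:2]=[CH:8][C:9](N)=[N:1]1` the methyl group sits on C3, which has four single bonds there, and N1 carries nothing outside the ring. So C5-C3 forms and C5-N1 breaks. As drawn, N1-C9 and C2-C8 rise to double bonds, and C3-C2 and C8-C9 drop to single bonds. The reacting atoms C5, N1 and C3 make a ring of three atoms at the transition state.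

The forecaster pictured the methyl carbon partly bonded to both ring atoms at once. It reasoned that a methyl group has no lone pair and no pi system to help it migrate. The forecaster argued that the ring's cyclic conjugation would have to be given up, and that the amino group next to the new double bond would repay this only in part, so it expected a very costly step. Both partial bonds should be long, and the contact to nitrogen was expected to be the shorter one because nitrogen is the smaller atom. The forecaster judged that the breaking bond would have lost a larger share of its bond order than the forming bond would have won.

Bond orders (Wiberg, IAO basis) and IAO charges are ours, at B3LYP-D3(BJ)/def2-SVP on the geometries of the data set of Grambow, Pattanaik and Green, as is any energy named at that level. The saddle point and the energies at B97-D3/def2-mSVP are that set's own: electronic energies in the gas phase, each side as the set optimised it. The set checked that the motion of the imaginary mode fits the bonds that change, and it reports no path followed down from the saddle point.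

The geometry of the three-membered ring comes next: the calculation gives C5-C3 at 2.02 Å and C5-N1 at 1.95 Å at the transition state. On the forming bond: the forecast of 2.02 Å for C5-C3 was exactly right, which counts as a hit. On the breaking bond: the forecast of 1.98 Å for C5-N1 was 0.03 Å too long, which counts as a hit. How far has each bond come? In bond order, C5-C3 has made 43% of its change in bond order, and C5-N1 has made 55% of its change in bond order. On the comparison of the two: the blind forecast that C5-N1 would be further along than C5-C3 at the transition state has the numbers leaning in its favour: they put C5-N1 ahead, though not by enough on every measure for a firm call. On the place of the transition state between the two sides: the saddle point is central.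

Now the energies. The calculation gives a barrier of 56.6 kcal/mol above the reactant. On this height: the blind forecast of 58.0 kcal/mol for the barrier was 1.4 kcal/mol too high, which counts as a hit. For the two sides set against each other, the calculation gives a reaction energy of 0.0 kcal/mol. For the back reaction it gives a 56.6 kcal/mol reverse barrier above the product.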